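Which atoms of the two molecules in this step become bonded to each other, and what does each molecule become?

As drawn in `C[C:7]#[N+:6][CH2-:4].COC(=O)[CH:5]=[CH2:1]>>COC(=O)[C@@H:5]1[C:7](C)=[N:6][CH2:4][CH2:1]1`, a methyl group sits on C7, two hydrogens sit on C4, an ester group and one hydrogen sit on C5, and two hydrogens sit on C1.

The step drawn here, read from left to right, is a 1,3-dipolar cycloaddition of a nitrile ylide to an alkene.

The ylide is a chain of C7, N6 and C4, with a triple bond between C7 and N6, a formal plus charge on N6 and a formal minus charge on C4. The alkene has its double bond between C5 and C1, and C1 is its methylene end. The product is a neutral five-membered ring with one nitrogen atom in it. Two bonds are new on the product side: C7-C5 forms between the carbon bearing the methyl group and the carbon bearing the ester group, and C4-C1 forms between the two methylene carbons. C5-C1 drops to a single bond. The carbon-nitrogen triple bond of the ylide stands as a carbon-nitrogen double bond in the product, and both formal charges are gone. No bond breaks. C5 now carries four different groups and is drawn as a stereocentre with one configuration.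

By reaction energy is meant the difference between the separate, relaxed molecules of the two sides; the two levels differ in how the energy is computed, not in the structures: the geometries are those of B3LYP-D3(BJ)/def2-SVP; electronic energies in the gas phase are used throughout.

The reaction energy of this step is -64.8 kcal/mol at B3LYP/def2-SVP, -71.7 kcal/mol at B3LYP-D3(BJ)/def2-SVP, a shift of -6.9 kcal/mol.

For this class (262 counted steps), the median shift is -7.4 kcal/mol and eight of ten fall between -9.0 kcal/mol and -6.1 kcal/mol; this step, one of those counted, lies inside that span.

With a further step of this class in hand, its reaction energy at B3LYP/def2-SVP less 7.4 kcal/mol stands for the one at B3LYP-D3(BJ)/def2-SVP; 1.6 kcal/mol is the margin, as far as that span reaches from the median; it is the shift's spread that the margin measures: how near either level comes to the true value is another matter.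

Worked on this step, -64.8 kcal/mol less 7.4 kcal/mol makes -72.2 kcal/mol, where B3LYP-D3(BJ)/def2-SVP gives -71.7 kcal/mol; the difference, 0.5 kcal/mol, is inside the margin.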